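The groups at the reacting atoms can be read off the drawing: `CO[B:1](OC)[CH2:5]/[CH:3]=[CH:6]\C.FC(F)[CH:2]=[O:8]>>CO[B:1](OC)[O:8][C@H:2](C(F)F)[C@H:6](C)[CH:3]=[CH2:5]`. The step drawn here, read from left to right, is an allylboration of an aldehyde. In the boron molecule, B1 carries two methoxy groups and the methylene carbon C5. C5 is attached to C3, C3 is double-bonded to C6, and C6 carries a methyl group, drawn cis to C5 across that double bond. In the aldehyde, the carbonyl carbon C2 carries one hydrogen and a difluoromethyl group, and its double bond goes to O8. Between these two molecules, C6-C2 forms and B1-O8 forms, while C5-B1 breaks. C3-C5 rises to a double bond; C6-C3 and O8-C2 each drop to a single bond. At the saddle point the reacting atoms B1, C5, C3, C6, C2 and O8 form a ring of six atoms, in a boat shape. In the product, B1 is bound to O8; C2 bears O8, C6 and the difluoromethyl group; C6 bears the methyl group and the terminal alkene of C3 and C5; C2 and C6 are both stereocentres. One level throughout, B3LYP-D3(BJ)/def2-SVP, gas phase, geometries and harmonic frequencies included; in this class two molecules meet at the saddle point; each barrier is taken from the separated molecules. At absolute zero the vibrations still hold energy, the zero-point energy; its change up to the saddle point corrects the electronic barrier. +2.0 kcal/mol: that is the correction of this step, whose barrier is 2.8 kcal/mol in electronic energy and 4.8 kcal/mol with zero-point energy. Four in five of 56 counted steps of the class show a correction from +1.4 kcal/mol to +2.4 kcal/mol, median +1.9 kcal/mol; this step's correction lies inside that range. On a further step of the class add 1.9 kcal/mol to the electronic barrier and keep a margin of 0.5 kcal/mol: that held in at least four of five counted steps. On this step the rule predicts 4.7 kcal/mol, the calculation finds 4.8 kcal/mol, 0.1 kcal/mol away, inside the margin. B3LYP-D3(BJ)/def2-SVP puts this step's electronic barrier too low: on the same geometries ωB97M-V/def2-TZVP gives 10.8 kcal/mol.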